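`C[Si](C)(C)[C:5](=[O:8])[CH:4]=[C:9]=[O:3].C[CH:6]=[O:2]>>C[Si](C)(C)[C:5]1=[CH:4][C:9](=[O:3])[O:2][C@H:6](C)[O:8]1`

`c1ccc(O[C:5]([CH:4]=[C:9]=[O:3])=[O:8])cc1.C[CH:6]=[O:2]>>C[C@@H:6]1[O:8][C:5](Oc2ccccc2)=[CH:4][C:9](=[O:3])[O:2]1`

Taken from left to right as drawn, the one reaction is a [4+2] cycloaddition of an alpha-oxoketene with a carbonyl compound to a 1,3-dioxin-4-one and so is the other.

The single change between the two structures is the group on C5: the trimethylsilyl member carries a trimethylsilyl group there, bonded through its silicon atom, and the phenoxy member carries a phenoxy group, bonded through its oxygen atom, with the phenyl ring one atom further off. The left-hand side of each reaction holds two separate molecules. One is acetaldehyde, with its carbonyl group made up of C6 and O2. The other is the ketene, in which C5 is double-bonded to O8 and singly bonded to C4, and C4, C9 and O3 form the cumulated chain. The right-hand side of each reaction is one molecule with a six-membered ring. That ring runs through C5, C4, C9, O2, C6 and O8. The same description serves both members from here on. O8-C6 and C9-O2 are the new bonds, and each closes one side of the ring. C5-C4 rises to a double bond, while O8-C5, C4-C9 and C6-O2 each drops to a single bond. The changed group stands on C5 on both sides, so it sits directly on an atom whose bonds change. C5 belongs to neither new bond: it stands next to O8, one end of O8-C6, and two bonds from C9, one end of C9-O2.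

One definition serves both members: right-hand side less left-hand side, taken between the separate, relaxed molecules of the two sides; the structures of reactants and products were optimised once, in the gas phase, and both media use them; the reaction energies compared are electronic ones, from the single level B3LYP-D3(BJ)/def2-SVP; lower means more negative or less positive, and a lower member is named only where the two differ by more than 1.0 kcal/mol. For the reaction energy in the gas phase the calculation returns -37.6 kcal/mol for the trimethylsilyl member and -22.0 kcal/mol for the phenoxy member: the trimethylsilyl member is lower in reaction energy by 15.6 kcal/mol. The trimethylsilyl member has a reaction energy of -36.7 kcal/mol in a conductor-like polarizable continuum model of toluene, the phenoxy member one of -21.7 kcal/mol: the trimethylsilyl member is lower in reaction energy by 15.0 kcal/mol. The difference, the phenoxy member's reaction energy less the trimethylsilyl member's, is itself a reaction energy: that of a formal exchange, the phenoxy member's reaction run forwards and the trimethylsilyl member's run backwards. Putting the conductor-like model of toluene in place of the gas phase shifts the trimethylsilyl member's reaction energy by +0.9 kcal/mol and the phenoxy member's by +0.3 kcal/mol; with its sign, the difference is +15.6 kcal/mol before and +15.0 kcal/mol after the change, 0.6 kcal/mol apart. In this class, where 824 pairs of 468 reactions are counted, by size, reaction energies shift by 0.9 kcal/mol in the median and differences change by 0.3 kcal/mol; eight in ten differences change by no more than 0.6 kcal/mol; 551 pairs can be ranked in the gas phase, and in the conductor-like model of toluene the ranking is unchanged in 524, reversed in none and lost, as too close, in 27; this pair was itself counted. If a further pair from the class is to be judged, no correction is applied: the difference in the gas phase is taken over in the conductor-like model of toluene, and eight times out of ten that misses by 0.6 kcal/mol or less; of the 551 ranked pairs the ranking survives in 524; one reaction energy alone shifts by 0.9 kcal/mol in the median, at least double the 0.3 kcal/mol of a difference; whether the continuum model is right in itself, these counts do not say. Held against that rule, this pair's difference changes by 0.6 kcal/mol, within the rule's 0.6 kcal/mol; the ranking is the same both times: the trimethylsilyl member lies lower in the gas phase and in the conductor-like model of toluene.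

How often such an estimate holds was counted on some computed cases of the class; for further cases it may hold less often.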